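`CS/[CH:8]=[CH:3]/[CH:2]=[CH2:5].c1cncc(C[CH:6]=[O:7])c1`

A methylthio group sits on C8, one end of the diene chain. C8 is joined through C3 and C2 to C5, a methylene end that carries no other group. In the other molecule the aldehyde carbon C6 bears a methylene link to a pyridine ring, and O7 is the aldehyde oxygen. The reaction as drawn is `CS/[CH:8]=[CH:3]/[CH:2]=[CH2:5].c1cncc(C[CH:6]=[O:7])c1>>CS[C@@H:8]1[CH:3]=[CH:2][CH2:5][O:7][C@@H:6]1Cc1cccnc1`.

The step drawn here, read from left to right, is a hetero-Diels-Alder reaction of a diene with a heterodienophile.

Which bonds must change between the two sides? C8-C6 and C5-O7 are the two new bonds. C6-O7 drops to a single bond, C8-C3 and C2-C5 drop to single bonds, and C3-C2 rises to a double bond. The drawn product holds a ring of six atoms: C8, C3, C2, C5, O7 and C6. The methylthio group stays on C8, and the methylene link to the pyridine ring stays on C6.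

What shape does the saddle point have? Its reacting atoms form a ring of six atoms, and the shape is endo.

Where was that structure found? The saddle point and the minima on both sides were optimised at B3LYP-D3(BJ)/def2-SVP, and every other level here is a single point on those geometries. What does a change of level do to the barrier of this one saddle point? How high is the barrier at each level, and what does the reaction energy come to? Here the level is B3LYP-D3(BJ)/def2-SVP in the gas phase, energies are told in electronic energy and a barrier is measured from the separated molecules, save where something else is named.

The first comparison keeps the functional and changes the basis set. Going from B3LYP-D3(BJ)/def2-SVP to B3LYP-D3(BJ)/6-31G(d)//B3LYP-D3(BJ)/def2-SVP, in electronic energy in the gas phase, moves the barrier, counted from the separated molecules, by 0.6 kcal/mol: the two values count as about the same.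

What comes of changing functional and basis set at once? Going from B3LYP-D3(BJ)/def2-SVP to M06-2X/6-311+G(d,p)//B3LYP-D3(BJ)/def2-SVP, in electronic energy in the gas phase, raises the barrier, counted from the separated molecules, by 4.6 kcal/mol. A second basis set with that same functional comes next. Going from B3LYP-D3(BJ)/def2-SVP to M06-2X/def2-TZVP//B3LYP-D3(BJ)/def2-SVP, in electronic energy in the gas phase, raises the barrier, counted from the separated molecules, by 7.0 kcal/mol.

Two levels remain, each with the basis set of the geometry and a functional of its own. Going from B3LYP-D3(BJ)/def2-SVP to PBE0-D3(BJ)/def2-SVP//B3LYP-D3(BJ)/def2-SVP, in electronic energy in the gas phase, lowers the barrier, counted from the separated molecules, by 1.5 kcal/mol. Going from B3LYP-D3(BJ)/def2-SVP to ωB97X-D/def2-SVP//B3LYP-D3(BJ)/def2-SVP, in electronic energy in the gas phase, raises the barrier, counted from the separated molecules, by 4.0 kcal/mol.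

How high, then, is the barrier itself at each of these levels? With the saddle point and the minima on both sides kept as optimised at B3LYP-D3(BJ)/def2-SVP, the barrier in electronic energy above the separated molecules in the gas phase comes to 17.0 kcal/mol at B3LYP-D3(BJ)/def2-SVP, 16.4 kcal/mol at B3LYP-D3(BJ)/6-31G(d), 21.6 kcal/mol at M06-2X/6-311+G(d,p), 24.0 kcal/mol at M06-2X/def2-TZVP, 15.5 kcal/mol at PBE0-D3(BJ)/def2-SVP and 21.0 kcal/mol at ωB97X-D/def2-SVP.

And the reaction energy of the step, from the open chain and the aldehyde to the ring? The calculation arrives at a reaction energy that comes to -28.7 kcal/mol in electronic energy between the separate, relaxed molecules of the two sides at B3LYP-D3(BJ)/def2-SVP in the gas phase. Beside it stand a reaction energy that comes to -28.6 kcal/mol in electronic energy between the separate, relaxed molecules of the two sides at B3LYP-D3(BJ)/6-31G(d)//B3LYP-D3(BJ)/def2-SVP in the gas phase and a reaction energy that comes to -30.9 kcal/mol in electronic energy between the separate, relaxed molecules of the two sides at M06-2X/6-311+G(d,p)//B3LYP-D3(BJ)/def2-SVP in the gas phase. Next come a reaction energy that comes to -28.3 kcal/mol in electronic energy between the separate, relaxed molecules of the two sides at M06-2X/def2-TZVP//B3LYP-D3(BJ)/def2-SVP in the gas phase and a reaction energy that comes to -36.7 kcal/mol in electronic energy between the separate, relaxed molecules of the two sides at PBE0-D3(BJ)/def2-SVP//B3LYP-D3(BJ)/def2-SVP in the gas phase. The remaining level yields a reaction energy that comes to -33.8 kcal/mol in electronic energy between the separate, relaxed molecules of the two sides at ωB97X-D/def2-SVP//B3LYP-D3(BJ)/def2-SVP in the gas phase.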